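Let us start with what sits on the reacting atoms in the 3,5-difluorophenyl member, drawn here as `C/[CH:7]=[CH:8]/[CH:6]=[CH2:9].Fc1cc(F)cc([CH:2]=[O:5])c1>>C[C@H:7]1[CH:8]=[CH:6][CH2:9][O:5][C@H:2]1c1cc(F)cc(F)c1`. The diene `[CH2:9]=[CH:6]/[CH:8]=[CH:7]/C` carries a methyl group on C7, and its other end, C9, is a bare methylene end. The aldehyde `[O:5]=[CH:2]c1cc(F)cc(F)c1` has its aryl ring on C2, and O5 is the carbonyl oxygen. Two bonds form, C7-C2 and C9-O5, and a ring of six atoms closes. In that ring C8-C6 rises to a double bond, while C7-C8, C6-C9 and C2-O5 each drop to a single bond. Now we make our one change, the group on C2, an atom that gains a bond. We swap in the aldehyde `[O:5]=[CH:2]c1ccccc1Cl`, which gives the 2-chlorophenyl member. The two fluorine atoms stand meta to the ring carbon that bears C2, and the chlorine stands ortho to it.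

What would we look for from these drawings alone? The forecaster reasoned that anything pulling density out of C2 would lower the barrier. It reasoned that the two fluorines would pull the same way by induction and would stay clear of the incoming diene. The forecaster thought the single chlorine would withdraw less and would give some density back from its lone pairs. It also expected the chlorine to be forced close to the methyl group on C7. The forecaster expected the 3,5-difluorophenyl member to have the lower barrier and guessed a size for the gap. Unless the sentence names something else, read every energy as electronic energy at ωB97M-V/def2-TZVP on geometries from B3LYP-D3(BJ)/def2-SVP in the gas phase and every barrier as measured from the separated molecules. The blind forecast that the 3,5-difluorophenyl member would have the lower barrier holds: the barrier in electronic energy above the separated molecules at ωB97M-V/def2-TZVP//B3LYP-D3(BJ)/def2-SVP in the gas phase for the 2-chlorophenyl member, 25.2 kcal/mol, is higher than that for the 3,5-difluorophenyl member, 24.1 kcal/mol. On the size of the gap, the blind forecast of 1.5 kcal/mol for the gap by which the 3,5-difluorophenyl member would lie below the other, both barriers taken in electronic energy above the separated molecules at ωB97M-V/def2-TZVP//B3LYP-D3(BJ)/def2-SVP in the gas phase, came out 0.4 kcal/mol too large, which counts as a hit. In the calculation, the barrier in electronic energy above the separated molecules at ωB97M-V/def2-TZVP//B3LYP-D3(BJ)/def2-SVP in the gas phase of the 3,5-difluorophenyl member lies 1.1 kcal/mol below that of the 2-chlorophenyl member.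

Now we go to the transition states. Our change stands on C2. The bond to ask about next is C7-C2. C7-C2 at the transition state of the 2-chlorophenyl member, 2.17 Å, is longer than that bond at the transition state of the 3,5-difluorophenyl member, 2.12 Å. Then we turn to C9-O5 and to how far each bond has come. Bond orders are Wiberg bond orders in the IAO basis, at B3LYP-D3(BJ)/def2-SVP. The two members are about the same in the C9-O5 distance, the mean share of their change in bond order that the two forming bonds have made and the synchronicity, all at the transition state. C9-O5 and C7-C2 are about equally far along at the transition state of the 2-chlorophenyl member, and at the transition state of the 3,5-difluorophenyl member, C9-O5 and C7-C2 are about equally far along. The transition state is central in both members. Where does the step end? The reaction energy in electronic energy between the separate, relaxed molecules of the two sides at ωB97M-V/def2-TZVP//B3LYP-D3(BJ)/def2-SVP in the gas phase for the 2-chlorophenyl member, -25.3 kcal/mol, and that for the 3,5-difluorophenyl member, -24.5 kcal/mol, are about the same. We close the board with the barriers from the geometry calculations, where the barrier in electronic energy above the separated molecules at B3LYP-D3(BJ)/def2-SVP in the gas phase for the 2-chlorophenyl member, 19.3 kcal/mol, and that for the 3,5-difluorophenyl member, 19.0 kcal/mol, are about the same.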